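`C=C/[C:8](N)=[C:4](/[C:5]#N)[OH:3]`

What has to be made and broken in this step, and what does each reacting atom carry at either end of it?

C8-C5 has to be made and C4-C5 has to be broken in `C=C/[C:8](N)=[C:4](/[C:5]#N)[OH:3]>>[H]/[O+:3]=[C-:4]\[C:8](N)(C=C)[C:5]#N`. In this step a carbon-carbon bond forms, a carbon-carbon bond breaks, a carbon-oxygen single bond becomes a double bond and a carbon-carbon double bond becomes a single bond; the steps of its class, steps that start from one molecule, taken from a public data set and computed anew, all share this pattern of bonds between the same elements. Of a structure only the changing bonds, and which of them have an atom in common, decide on membership; 10 non-hydrogen atoms is the largest member's size.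

The reactant is an open chain, neutral, with no formal charge on any atom. A carbon-carbon double bond joins C4 to C8, and a second carbon-carbon double bond lies in the vinyl group. C8 carries that vinyl group and an amino group. C4 carries the hydroxyl oxygen O3, which bears one hydrogen, and C5, the carbon of the cyano group. Each of these two reacting carbons has three neighbours in the reactant. At the saddle point three of the four labelled atoms form a ring, and the remaining labelled atom lies outside it. The new bond of the product ties the cyano group to C8, which now has four neighbours: the amino nitrogen, the vinyl carbon, C5 and C4. C4 now has two neighbours, C8 and O3, and bears a formal negative charge. O3, with its hydrogen, is double-bonded to C4 and bears a formal positive charge.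

The geometries come from B3LYP-D3(BJ)/def2-SVP; the barriers, electronic energies in the gas phase, count from the minimum at the reactant end of the path. 74.5 kcal/mol at B3LYP/def2-SVP, 73.9 kcal/mol at B3LYP-D3(BJ)/def2-SVP: this step's barrier moves by -0.6 kcal/mol between the two. Of its class 73 steps are computed alike: for them that move has a median of -0.4 kcal/mol, and eight of ten lie between -0.9 kcal/mol and +0.3 kcal/mol: this step lies inside that span. In the median the class hardly moves, by -0.4 kcal/mol: what matters is the allowance; take the barrier at B3LYP/def2-SVP of a next step computed alike and add the median of its class; the barrier at B3LYP-D3(BJ)/def2-SVP should lie within 0.7 kcal/mol of that: it held in eight of ten or more of these steps. This step's own barriers, 74.5 kcal/mol at B3LYP/def2-SVP and 73.9 kcal/mol at B3LYP-D3(BJ)/def2-SVP, differ by 0.6 kcal/mol; the sum with the median, 74.1 kcal/mol, is 0.2 kcal/mol off, within the allowance. The 73 steps counted include this step.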